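How close can someone get to the barrier and the transition state of this step by looking only at the drawn structures?

This step lets us test that item by item. The forecaster had the drawn structures and the bonds that change, and it had seen no number of the calculation. Here is the step as it stood on the page: `C1CC1[N+:9](=[CH2:1])[O-:5].CC[C:2](C)=[CH2:6]>>CC[C@:2]1(C)[O:5][N:9](C2CC2)[CH2:1][CH2:6]1`. As drawn, from left to right, this step is a 1,3-dipolar cycloaddition of a nitrone to an alkene. Partner A is `[CH2:1]=[N+:9]([O-:5])C1CC1`, which bears C1, O5 and N9, and partner B is `[CH2:6]=[C:2](C)CC`, which bears C2 and C6.

Read the drawing slowly. In partner A, N9 carries a cyclopropyl group and a formal positive charge. N9 is double-bonded to the methylene end C1 and single-bonded to O5, which carries the formal negative charge. In partner B, the double bond joins the methylene end C6 to C2, and C2 carries a methyl group and an ethyl group. Two bonds form in this step: C1-C6 closes at one end and O5-C2 closes at the other. C1-N9 drops to a single bond, and C6-C2 drops to a single bond. The product is a ring of five atoms, running O5, N9, C1, C6, C2, with the cyclopropyl group on N9 and both alkyl groups on C2.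

What would someone make of that drawing? The forecaster reasoned that the alkene is unactivated and expected no strong electronic acceleration. It thought the two groups on C2 would raise the barrier somewhat. The forecaster reasoned that C2 would best bear partial positive charge as the pi bond polarizes. The forecaster argued that O5-C2 should lag behind because C2 carries two groups and tolerates positive charge. The forecaster concluded that C1-C6 should be clearly shorter than O5-C2 at the transition state. The forecaster expected a strongly exothermic step, because two pi bonds are traded for two sigma bonds. It inferred that the transition state would be early, with both forming bonds still long.

Now we can turn to the calculation. The level is ωB97M-V/def2-TZVP//B3LYP-D3(BJ)/def2-SVP in the gas phase, the energies are given in electronic energy with zero-point energy and a barrier is counted from the separated molecules, unless something else is named. Between the two ends of the path stands a reaction energy of -32.2 kcal/mol between the separate, relaxed molecules of the two sides, in electronic energy with zero-point energy at ωB97M-V/def2-TZVP//B3LYP-D3(BJ)/def2-SVP in the gas phase. The path runs in one stage.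

Next comes the climb. A plain electronic count gives a 10.9 kcal/mol barrier above the separated molecules, in electronic energy at B3LYP-D3(BJ)/def2-SVP in the gas phase. That climb can be split between the partners and their contact: the 17.7 kcal/mol of electronic energy to distort partner A, the 8.8 kcal/mol of electronic energy to distort partner B and the electronic interaction energy of -15.6 kcal/mol between them add up to the barrier of 10.9 kcal/mol in electronic energy above the separated molecules at B3LYP-D3(BJ)/def2-SVP in the gas phase. The electronic distortion energy of partner A at B3LYP-D3(BJ)/def2-SVP in the gas phase, 17.7 kcal/mol, is larger than that of partner B, 8.8 kcal/mol. The main figure for this step is a 17.1 kcal/mol barrier above the separated molecules, in electronic energy with zero-point energy at ωB97M-V/def2-TZVP//B3LYP-D3(BJ)/def2-SVP in the gas phase. The blind forecast of 16.0 kcal/mol for the barrier in electronic energy with zero-point energy above the separated molecules at ωB97M-V/def2-TZVP//B3LYP-D3(BJ)/def2-SVP in the gas phase was 1.1 kcal/mol too low, which counts as a hit.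

Let us look at the saddle point itself, beginning with the new carbon-carbon contact. The optimised structure has C1-C6 measuring 2.18 Å at the transition state. The forecast of 2.18 Å for C1-C6 was exactly right, which counts as a hit. The carbon-oxygen contact is next, with O5-C2 measuring 2.18 Å. The forecast of 2.38 Å for O5-C2 was 0.20 Å too long. The path ends with C1-C6 measuring 1.54 Å at the product end of the path and O5-C2 measuring 1.46 Å.

How far have the bonds come at the saddle point? Bond orders are Wiberg bond orders in the IAO basis and charges are IAO charges, at B3LYP-D3(BJ)/def2-SVP. The two new bonds stand at a C1-C6 bond order of 0.39 at the transition state and an O5-C2 bond order of 0.29. The bonds of the old framework show a C1-N9 bond order of 1.37, a C6-C2 bond order of 1.51 and an N9-O5 bond order of 1.21. Measured along the whole path, C1-C6 has made 40% of its change in bond order, and O5-C2 has made 32% of its change in bond order. On average the two forming bonds stand at 36% of their change in bond order. The blind forecast that the transition state would be early holds: this is an early transition state.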